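Notes to self, the step as drawn: `c1c[cH:2][n:7][n:3][cH:5]1.CC(C)[C:9]#[CH:4]>>CC(C)[c:9]1[cH:2]cc[cH:5][cH:4]1.[N:3]#[N:7]`. C5 and C2 each carry one hydrogen, and each has a ring nitrogen as neighbour: N3 on C5, N7 on C2. Across the alkyne, C4 carries one hydrogen and C9 carries the isopropyl group. The step drawn here, read from left to right, is a Diels-Alder reaction of a triazine or pyridazine with an alkyne in which dinitrogen leaves in the same kinetic step. From the saddle point the path followed at this level leads down to the aromatic ring and dinitrogen and passes the bicyclic adduct's geometry without stopping at a minimum. Left side: two molecules. One is pyridazine, a six-membered ring with two adjacent nitrogens and four carbons. The other is a terminal alkyne. Right side: two molecules again, isopropylbenzene and dinitrogen. Two bonds form, C5-C4 and C2-C9, each between a ring carbon of pyridazine and an alkyne carbon. Two bonds break, C5-N3 and N7-C2, both between carbon and nitrogen. N3-N7 is a ring bond in pyridazine and a triple bond in dinitrogen. C4-C9 is a triple bond on the left and a bond of the benzene ring on the right. The ring of the product runs C5, C4, C9, C2, then the two unlabelled carbons. On the right, C9 has C2 and C4 as its ring neighbours, each carrying one hydrogen. Each reaction energy is taken between the separate, relaxed molecules of the two sides; all energies are electronic energies in the gas phase; both levels are run on one set of geometries, from B3LYP-D3(BJ)/def2-SVP. At M06-2X/def2-TZVP this step's reaction energy is -98.1 kcal/mol; at ωB97M-V/def2-TZVP it is -99.6 kcal/mol, a shift of -1.5 kcal/mol. Among the 156 steps counted for this class, the shift has its median at -1.3 kcal/mol; -2.0 kcal/mol to -0.8 kcal/mol holds eight of ten; this step, one of those counted, lies inside that span. On a further step of the class, the reaction energy at ωB97M-V/def2-TZVP is estimated as the one at M06-2X/def2-TZVP less 1.3 kcal/mol, usually to within 0.7 kcal/mol, that span's farthest reach from its median; it is the shift's spread that the margin measures: how near either level comes to the true value is another matter. On this step: -98.1 kcal/mol less 1.3 kcal/mol gives -99.4 kcal/mol; the value computed at ωB97M-V/def2-TZVP is -99.6 kcal/mol; the two values lie 0.2 kcal/mol apart, inside the margin.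

How often such an estimate holds was counted on some computed cases of the class; for further cases it may hold less often.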